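Read as drawn, `C[N:8]([C:2](=[O:9])c1ccncc1)[SiH:5](C)C` and `CC[C:2](=[O:9])[N:8](C)[SiH:5](C)C` share one frame. N8 bears a methyl group and a dimethylsilyl group through Si5, and C2 bears O9 as a carbonyl oxygen. The silicon moves from nitrogen to oxygen: Si5-O9 forms and Si5-N8 breaks, while N8-C2 rises to a double bond and C2-O9 drops to a single bond. The two members differ in one place, the group on C2: a 4-pyridyl ring in one, an ethyl group in the other. That group is bonded to C2, which is bonded to both N8 and O9; Si5 is bonded to neither C2 nor the group.

The forecaster pictured silicon bound to N8 and O9 at once at the crossing. It reasoned that the N8-C2-O9 fragment would carry more negative charge there than in the reactant. The forecaster argued that a group on C2 able to pull electron density and join in conjugation should stabilise that charge. The 4-pyridyl ring was thought to do this, and it should also stabilise the product through conjugation with the new double bond. The ethyl group was thought to offer neither effect, and its barrier should sit higher. The forecaster expected the 4-pyridyl member to have the lower barrier and guessed a size for the gap.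

Barriers are counted from the reactant at its lowest located minimum; unless something else is named they are given in electronic energy, in the gas phase, at ωB97M-V/def2-TZVP//B3LYP-D3(BJ)/def2-SVP. The blind forecast that the 4-pyridyl member would have the lower barrier holds: the barrier in electronic energy above the reactant at its lowest located minimum at ωB97M-V/def2-TZVP//B3LYP-D3(BJ)/def2-SVP in the gas phase for the 4-pyridyl member, 13.5 kcal/mol, is lower than that for the ethyl member, 15.4 kcal/mol. On the size of the gap, the blind forecast of 2.0 kcal/mol for the gap by which the 4-pyridyl member would lie below the other, both barriers taken in electronic energy above the reactant at its lowest located minimum at ωB97M-V/def2-TZVP//B3LYP-D3(BJ)/def2-SVP in the gas phase, came out 0.1 kcal/mol too large, which counts as a hit. In the calculation, the barrier in electronic energy above the reactant at its lowest located minimum at ωB97M-V/def2-TZVP//B3LYP-D3(BJ)/def2-SVP in the gas phase of the 4-pyridyl member lies 1.9 kcal/mol below that of the ethyl member.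

The transition states come next. The group on C2 stands next to N8 and O9. The bonds to ask about are Si5-O9, then Si5-N8: how long each is, and how far each has changed. By bond order is meant the Wiberg bond order in the IAO basis, at B3LYP-D3(BJ)/def2-SVP. Set side by side, the two members are about the same in the Si5-O9 distance, the Si5-N8 distance, the share of its change in bond order that Si5-O9 has made and the share of its change in bond order that Si5-N8 has made, all at the transition state. As for the position along the path, the transition state is central in both members.

The step ends at `C/[N:8]=[C:2](/[O:9][SiH:5](C)C)c1ccncc1` and `CC/[C:2](=[N:8]\C)[O:9][SiH:5](C)C`, with Si5 on O9. Here the two members part: the reaction energy in electronic energy between the separate, relaxed molecules of the two sides at ωB97M-V/def2-TZVP//B3LYP-D3(BJ)/def2-SVP in the gas phase for the ethyl member, 4.6 kcal/mol, is higher than that for the 4-pyridyl member, 1.8 kcal/mol. Finally, the two barriers recur in a second comparison, where the barrier in electronic energy above the reactant at its lowest located minimum at B3LYP-D3(BJ)/def2-SVP in the gas phase for the 4-pyridyl member, 14.9 kcal/mol, is lower than that for the ethyl member, 17.5 kcal/mol.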